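A forecaster working from the structures alone could see the atoms of both molecules, how they are connected and which bonds change; it could see no energy, no length and no bond order from the calculation. The reaction as drawn is `COC(=O)[c:5]1o[cH:9][cH:3][cH:1]1.c1cc(C[CH:6]=[O:4])co1>>COC(=O)[C@:5]12O[C@H:9]([CH:3]=[CH:1]1)[O:4][C@H:6]2Cc1ccoc1`. The step drawn here, read from left to right, is a hetero-Diels-Alder reaction of a diene with a heterodienophile. By the labels, partner A is `COC(=O)[c:5]1[cH:1][cH:3][cH:9]o1`, which bears C1, C3, C5 and C9, and partner B is `[O:4]=[CH:6]Cc1ccoc1`, which bears O4 and C6.

Partner A is a five-membered ring with its oxygen between C5 and C9, and C5 carries the ester group. Partner B is an aldehyde: C6 is the carbonyl carbon, O4 is its oxygen, and a methylene group links C6 to a second five-membered ring with one oxygen. Two bonds form, C5-C6 and C9-O4, and a new ring of six atoms closes through C5, C1, C3, C9, O4 and C6. In the product the ring oxygen of partner A spans C5 and C9 as a bridge. C6-O4 drops to a single bond, C5-C1 and C3-C9 drop to single bonds, and C1-C3 rises to a double bond.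

The forecaster reasoned that partner A would give up the special stabilisation of its ring. The forecaster judged the carbon-oxygen double bond of partner B to be strong and polar, and it thought this made the carbonyl group a poor partner. The ester group on C5 should withdraw electron density from the ring, and that should raise the barrier further. The forecaster inferred that the two new bonds would form with very different timing. The carbonyl carbon should be the electrophilic end, so C5-C6 should be the shorter bond at the transition state and C9-O4 should stay somewhat longer. The forecaster reasoned that the overall step would be uphill or nearly thermoneutral, and it concluded that the transition state would resemble the product and be late. From these considerations the forecaster inferred a figure for the barrier and a length for each forming bond.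

The calculation now takes over. The path has a single stage. For the energies that come next, unless the sentence names something else, read every energy as electronic energy with zero-point energy at ωB97X-D/def2-TZVP on geometries from B3LYP-D3(BJ)/def2-SVP in the gas phase and every barrier as measured from the separated molecules. A first figure for the climb is a 21.9 kcal/mol barrier in electronic energy above the separated molecules at B3LYP-D3(BJ)/def2-SVP in the gas phase. The reference value is a 28.9 kcal/mol barrier in electronic energy with zero-point energy above the separated molecules at ωB97X-D/def2-TZVP//B3LYP-D3(BJ)/def2-SVP in the gas phase. The blind forecast of 31.0 kcal/mol for the barrier in electronic energy with zero-point energy above the separated molecules at ωB97X-D/def2-TZVP//B3LYP-D3(BJ)/def2-SVP in the gas phase lies 2.1 kcal/mol over the calculated value. For the whole step the calculation has a reaction energy that comes to 10.1 kcal/mol in electronic energy with zero-point energy between the separate, relaxed molecules of the two sides at ωB97X-D/def2-TZVP//B3LYP-D3(BJ)/def2-SVP in the gas phase. Reshaping the partners for the saddle point has its price: the electronic distortion energy of partner A at B3LYP-D3(BJ)/def2-SVP in the gas phase, 31.5 kcal/mol, is larger than that of partner B, 20.6 kcal/mol. With the two in contact there is an electronic interaction energy of -30.3 kcal/mol between the two distorted partners at the transition state at B3LYP-D3(BJ)/def2-SVP in the gas phase. Among the frontier orbitals of the separate partners, the gap from the HOMO of partner B to the LUMO of partner A at B3LYP-D3(BJ)/def2-SVP, 5.3 eV, is smaller than the gap from the HOMO of partner A to the LUMO of partner B at B3LYP-D3(BJ)/def2-SVP, 5.8 eV.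

The geometry of the saddle point comes next. The optimised structure has C5-C6 measuring 1.93 Å at the transition state, and the forecast of 2.02 Å for C5-C6 is 0.09 Å longer than the calculated value and counts as a hit. On the oxygen side it has C9-O4 measuring 1.90 Å. The forecast of 2.18 Å for C9-O4 is 0.28 Å longer than the calculated value. The product end of the path has C5-C6 measuring 1.59 Å at the product end of the path and C9-O4 measuring 1.44 Å.

For the bonding itself, by bond order is meant the Wiberg bond order in the IAO basis, by charge the IAO charge, at B3LYP-D3(BJ)/def2-SVP. The saddle point carries C5-C6 with a bond order of 0.55 at the transition state and C9-O4 with a bond order of 0.44. Within the ring of partner A it carries C1-C3 with a bond order of 1.66, C5-C1 with a bond order of 1.15 and C3-C9 with a bond order of 1.19. The carbonyl unit of partner B stands at C6-O4 with a bond order of 1.32. C5-C6 has made 60% of its change in bond order, and C9-O4 has made 48% of its change in bond order. The two forming bonds have made 54% of their change in bond order on average, with a synchronicity of 0.88 at the transition state. The two new bonds form more nearly in step than the forecast of very different timing suggested. The blind forecast that the transition state would be late does not hold: the saddle point is central.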